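Which bonds have to be made and broken in `[BH3-:5][NH3+:3].COC(OC)/[CH:7]=[N:4]/C>>[BH2:5][NH2:3].COC(OC)[CH2:7][NH:4]C`? Two bonds form, H3-N4 and H5-C7, and two bonds break, H3-N3 and B5-H5. You can read all four off the labels, so let us do that slowly.

Take the partner on the left. That is ammonia borane: one boron, B5, joined to one nitrogen, N3, with three hydrogens on each of them. As drawn, B5 bears the formal negative charge and N3 the formal positive one. Of the six hydrogens, only two get names here, after the atoms they start on: H3 on N3 and H5 on B5. What about the other partner? It is an imine. N4 bears a methyl group and is double-bonded to C7, and C7 carries one hydrogen and the carbon of the dimethyl acetal group.

Now follow the two named hydrogens. H3 leaves N3 and ends on N4. H5 leaves B5 and ends on C7. Where does that leave the imine? C7-N4 drops to a single bond, and the imine has become a secondary amine: N4 carries the methyl group and the former H3, and C7 carries its own hydrogen and the former H5. The acetal carbon and its two methoxy groups stay out of the list of changing bonds. And the partner on the left? B5 and N3 remain joined, each with two hydrogens, and the formal charges on them are gone in the product as drawn, which is aminoborane. Check the count of atoms: the left side holds six hydrogens on boron and nitrogen, the right side holds four there, and the other two stand on N4 and C7. So both hydrogens land on the former double bond, one at each of its atoms. How high is the climb for this one step?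

No structure was relaxed in a solvent: each number there rests on single points at the gas-phase geometries and is set against the gas phase; energies are electronic, at B3LYP-D3(BJ)/def2-SVP, the barrier counted from the complex of the two partners; 0.5 kcal/mol or less counts as about the same. The step in question hands H3 to N4 and H5 to C7. The calculation gives a barrier of 19.4 kcal/mol in the gas phase. In acetonitrile the conductor-like model raises the barrier by 4.7 kcal/mol and SMD raises it by 5.7 kcal/mol. In toluene the conductor-like model raises the barrier by 2.6 kcal/mol and SMD raises it by 3.0 kcal/mol. In the conductor-like model the barrier comes out 2.1 kcal/mol higher in acetonitrile than in toluene. Charges are IAO charges. The named atoms are the boron B5, the nitrogen N3 and the hydrogens H3 and H5 of ammonia borane, along with the imine carbon C7 and the imine nitrogen N4; at them H3-N3 and B5-H5 break, H3-N4 and H5-C7 form, and C7-N4 drops to a single bond. The named atoms bear about as much charge, whatever its sign, at the transition state as at the reactant end of the path. In every 100 steps computed alike whose named atoms bear about as much charge, signs aside, at the transition state, acetonitrile in the conductor-like model lowers the barrier in 51, raises it in 16 and leaves it about the same in 33: this step belongs to the 16 with the higher barrier; in SMD acetonitrile raises this step's barrier.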